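On seeing `C[C:5](=[CH2:7])[C:3](Cl)=[CH2:2].FC(F)[CH:9]=[O:1]>>C[C:5]1=[C:3](Cl)[CH2:2][O:1][C@@H:9](C(F)F)[CH2:7]1`, the forecaster thought the difluoromethyl group would pull strongly on the aldehyde. The step drawn here, read from left to right, is a hetero-Diels-Alder reaction of a diene with a heterodienophile. Partner A is `[CH2:7]=[C:5](C)[C:3](=[CH2:2])Cl`, which bears C2, C3, C5 and C7, and partner B is `[O:1]=[CH:9]C(F)F`, which bears O1 and C9.

C2 and C7 are the two methylene ends of the diene, C3 carries the chlorine and C5 carries the methyl group. The aldehyde carbon C9 carries the difluoromethyl group and is double bonded to O1. Every atom of both molecules ends up in the product, and nothing leaves. The new bonds are C7-C9 and C2-O1, and the product ring holds six atoms: C2, C3, C5, C7, C9 and O1. In the drawing C3-C2 drops to a single bond, C7-C5 drops to a single bond and C9-O1 drops to a single bond. C5-C3 rises to a double bond, and the chlorine stays on C3.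

From these structures the forecaster reasoned that the aldehyde should be a good electrophile, with its acceptor character on C9. The forecaster reasoned that the methyl group on C5 would push electron density toward C7. It judged the chlorine on C3 to be a weaker, mixed influence. The forecaster concluded that the diene would act as the nucleophile, and it thought the main contact would be between C7 and C9. The forecaster pictured C7-C9 well advanced at the transition state, and it pictured C2-O1 lagging clearly behind. On the height of the climb, the forecaster expected a fairly demanding step. It reasoned that the aldehyde would lower the cost noticeably, and it thought the methylated diene would help a little further. The forecaster judged that the chlorine would add a small cost at most. The forecaster pictured one bond largely formed and the other still long, and it judged the transition state to be central.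

A chemist planning this ring asks two plain things: what the new bonds look like at the top of the climb, and what the climb costs. The path runs in one stage, and the saddle point carries a single imaginary frequency of 500i cm-1.

Take the carbon-carbon bond. The optimised structure has C7-C9 at 2.05 Å at the transition state. The forecast of 2.05 Å for C7-C9 was exactly right, which counts as a hit. For scale, the path closes with C7-C9 at 1.54 Å at the product end of the path.

Now the carbon-oxygen bond. The same structure has C2-O1 at 2.09 Å at the transition state. The forecast of 2.40 Å for C2-O1 was 0.31 Å too long. For scale, the path closes with C2-O1 at 1.42 Å at the product end of the path.

The vibration that carries the molecules over the saddle can be read as well. Of the stretching of the two forming bonds in the imaginary mode, C7-C9 makes up 63%, and of the stretching of the two forming bonds in the imaginary mode, C2-O1 makes up 37%.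

The next measure is the bonding itself. Bond orders are Wiberg bond orders in the IAO basis and charges are IAO charges, at B3LYP-D3(BJ)/def2-SVP. The two new contacts stand at a bond order of 0.46 for C7-C9 at the transition state and a bond order of 0.31 for C2-O1. C7-C9 has covered 46% of the way to its product bond order, and C2-O1 has covered 33% of the way to its product bond order. The two forming bonds have made 39% of their change in bond order on average. Within the diene, the calculation has a bond order of 1.40 for C7-C5, a bond order of 1.50 for C3-C2 and a bond order of 1.32 for C5-C3. The carbonyl shows a bond order of 1.47 for C9-O1. The blind forecast that the transition state would be central does not hold: this is an early transition state.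

Charge is the other thing worth checking between two molecules. Partner A has given up 0.25 e of charge at the transition state, and partner B has taken up 0.25 e of charge at the transition state. The oxygen starts with a charge of -0.34 e on O1 at the reactant end of the path and arrives at a charge of -0.44 e on O1 at the transition state. The aldehyde carbon starts with a charge of 0.24 e on C9 at the reactant end of the path and arrives at a charge of 0.12 e on C9 at the transition state. The methylene end that meets the oxygen starts with a charge of -0.29 e on C2 at the reactant end of the path and arrives at a charge of -0.15 e on C2 at the transition state.

Then the frontier orbitals. Partner A has the HOMO of partner A at -6.7 eV at B3LYP-D3(BJ)/def2-SVP and the LUMO of partner A at -0.9 eV at B3LYP-D3(BJ)/def2-SVP. Partner B has the HOMO of partner B at -7.8 eV at B3LYP-D3(BJ)/def2-SVP and the LUMO of partner B at -1.9 eV at B3LYP-D3(BJ)/def2-SVP. The gap from the HOMO of partner B to the LUMO of partner A at B3LYP-D3(BJ)/def2-SVP, 6.9 eV, is larger than the gap from the HOMO of partner A to the LUMO of partner B at B3LYP-D3(BJ)/def2-SVP, 4.9 eV.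

Now the energy. What follows is electronic energy at ωB97M-V/def2-TZVP on geometries from B3LYP-D3(BJ)/def2-SVP in the gas phase, with each barrier counted from the separated molecules, wherever nothing else is named. The cost of reaching the saddle point can be split by molecule. The 22.6 kcal/mol of electronic energy to distort partner A, the 14.6 kcal/mol of electronic energy to distort partner B and the electronic interaction energy of -25.0 kcal/mol between them add up to the barrier of 12.2 kcal/mol in electronic energy above the separated molecules at B3LYP-D3(BJ)/def2-SVP in the gas phase. Over the whole step, the calculation has a reaction energy that comes to -36.0 kcal/mol in electronic energy between the separate, relaxed molecules of the two sides at ωB97M-V/def2-TZVP//B3LYP-D3(BJ)/def2-SVP in the gas phase.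

Solvent is the next question for anyone choosing a medium. The barrier, counted from the separated molecules, moves by 0.0 kcal/mol on the way from the gas phase into the SMD (solvation model based on density) continuum model of toluene, at B3LYP-D3(BJ)/def2-SVP, in electronic energy: the two values count as about the same. The barrier, counted from the separated molecules, moves by 0.0 kcal/mol on the way from the gas phase into the SMD (solvation model based on density) continuum model of acetonitrile, at B3LYP-D3(BJ)/def2-SVP, in electronic energy: the two values count as about the same.

That leaves the height of the climb itself. The barrier in electronic energy above the separated molecules in the gas phase, always with the saddle point and the minima on both sides as optimised at B3LYP-D3(BJ)/def2-SVP, comes to 12.2 kcal/mol at B3LYP-D3(BJ)/def2-SVP, 18.2 kcal/mol at B3LYP/6-31G(d), 17.2 kcal/mol at B3LYP-D3(BJ)/def2-TZVP, 14.4 kcal/mol at M06-2X/6-31G(d) and 19.2 kcal/mol at ωB97M-V/def2-TZVP. The blind forecast of 24.0 kcal/mol for the barrier in electronic energy above the separated molecules at ωB97M-V/def2-TZVP//B3LYP-D3(BJ)/def2-SVP in the gas phase was 4.8 kcal/mol too high.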